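Bonds to track in `C[Si](C)(C)O[C:6](=[CH2:3])[O:8][CH2:7]/[CH:1]=[CH:9]/C=O>>C[Si](C)(C)O[C:6]([CH2:3][C@H:9](C=O)[CH:1]=[CH2:7])=[O:8]`: C3-C9 and O8-C7. C3-C9 forms, joining the methylene end of the vinyl unit to the alkene carbon that carries the aldehyde group. O8-C7 breaks, cutting the allyl chain off its oxygen. The rest of the skeleton has to reorganise as well. C6-O8 rises to a double bond, which gives the silyl ester group of the product. C7-C1 rises to a double bond, which leaves a vinyl group on C9. C3-C6 drops to a single bond. C1-C9 drops to a single bond.

The step drawn here, read from left to right, is a Claisen-type [3,3]-sigmatropic rearrangement of an allyl vinyl or allyl aryl ether, sulfide or amine.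

At the saddle point the reacting atoms C3, C6, O8, C7, C1 and C9 form a ring of six atoms, in a boat, and the carbonyl group on C9 is s-trans. The saddle point and the minima on both sides were optimised at B3LYP-D3(BJ)/def2-SVP in gas phase. Every other level below is a single point on those structures.

Open questions for these notes: how high is the barrier at the level of the geometry, how much energy separates reactant and product, and how far do these numbers differ from level to level?

Convention to keep in mind: energies are given in electronic energy at B3LYP-D3(BJ)/def2-SVP in the gas phase and a barrier is counted from the reactant at its lowest located minimum, unless something else is named. For this step the calculation gives a barrier of 23.1 kcal/mol in electronic energy above the reactant at its lowest located minimum at B3LYP-D3(BJ)/def2-SVP in the gas phase. The step comes with a reaction energy that comes to -29.4 kcal/mol in electronic energy between the reactant and the product, each at its lowest located minimum at B3LYP-D3(BJ)/def2-SVP in the gas phase.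

Now the other levels, one at a time. I start with the level that keeps the basis set of the geometry and leaves off the dispersion term. On those geometries the calculation arrives at a barrier of 23.9 kcal/mol in electronic energy above the reactant at its lowest located minimum at B3LYP/def2-SVP//B3LYP-D3(BJ)/def2-SVP in the gas phase. Beside it stands a reaction energy that comes to -31.5 kcal/mol in electronic energy between the reactant and the product, each at its lowest located minimum at B3LYP/def2-SVP//B3LYP-D3(BJ)/def2-SVP in the gas phase. With B3LYP-D3(BJ)/def2-SVP as the reference, B3LYP/def2-SVP//B3LYP-D3(BJ)/def2-SVP moves the barrier, counted from the reactant at its lowest located minimum, by no more than 0.8 kcal/mol, in electronic energy in the gas phase: the two values count as about the same.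

Next, the dispersion term is back and the basis set changes. On the same geometries the result is a barrier of 21.0 kcal/mol in electronic energy above the reactant at its lowest located minimum at B3LYP-D3(BJ)/def2-TZVP//B3LYP-D3(BJ)/def2-SVP in the gas phase. Alongside it comes a reaction energy that comes to -29.2 kcal/mol in electronic energy between the reactant and the product, each at its lowest located minimum at B3LYP-D3(BJ)/def2-TZVP//B3LYP-D3(BJ)/def2-SVP in the gas phase. With B3LYP-D3(BJ)/def2-SVP as the reference, B3LYP-D3(BJ)/def2-TZVP//B3LYP-D3(BJ)/def2-SVP gives a barrier, counted from the reactant at its lowest located minimum, that is 2.1 kcal/mol lower, in electronic energy in the gas phase.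

The last level in these notes has another functional and another basis set. Here the calculation finds a barrier of 27.5 kcal/mol in electronic energy above the reactant at its lowest located minimum at ωB97X-D/6-311+G(d,p)//B3LYP-D3(BJ)/def2-SVP in the gas phase. Next to it stands a reaction energy that comes to -32.9 kcal/mol in electronic energy between the reactant and the product, each at its lowest located minimum at ωB97X-D/6-311+G(d,p)//B3LYP-D3(BJ)/def2-SVP in the gas phase. With B3LYP-D3(BJ)/def2-SVP as the reference, ωB97X-D/6-311+G(d,p)//B3LYP-D3(BJ)/def2-SVP gives a barrier, counted from the reactant at its lowest located minimum, that is 4.4 kcal/mol higher, in electronic energy in the gas phase.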